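`N#Cc1cccc([N:3]=[N+:6]=[N-:9])c1.C/[CH:8]=[CH:2]/[N+](=O)[O-]`

The ring in which the bonds change has five atoms, N3, N6 and N9 from the azide and C2 and C8 from the alkene, and the reaction as drawn labels each of them: `N#Cc1cccc([N:3]=[N+:6]=[N-:9])c1.C/[CH:8]=[CH:2]/[N+](=O)[O-]>>C[C@@H:8]1[N:9]=[N:6][N:3](c2cccc(C#N)c2)[C@H:2]1[N+](=O)[O-]`. The step drawn here, read from left to right, is a 1,3-dipolar cycloaddition of an azide to an alkene. On the left, the azide chain N3, N6, N9 is attached through N3 to a benzene ring that carries a cyano group meta to it; N6 bears a formal positive charge and N9 a formal negative one. The alkene has a methyl group on C8 and a nitro group on C2. Two bonds form, N3-C2 and N9-C8. C2-C8 drops to a single bond. N3-N6 drops to a single bond as well. On the right stands a ring of five atoms in which N9 and N6 are joined by a double bond, N3 keeps the aryl group, C2 keeps the nitro group and C8 keeps the methyl group, and the formal charges on N6 and N9 are gone.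

The structures settle which atoms are joined; they leave open what this change costs. Three questions remain. How high is the saddle point? From which point on the path is its height counted? And how far does the number move when the same geometries are taken to other levels?

In this discussion, energies are given in electronic energy at ωB97M-V/def2-TZVP//B3LYP-D3(BJ)/def2-SVP in the gas phase and a barrier is counted from the separated molecules, unless something else is named. On that footing the step has a 19.2 kcal/mol barrier in electronic energy above the separated molecules at ωB97M-V/def2-TZVP//B3LYP-D3(BJ)/def2-SVP in the gas phase.

The separated molecules are one starting point. The minimum at the reactant end of the path is another, and from there the calculation has a 27.6 kcal/mol barrier in electronic energy above the complex of the two partners at ωB97M-V/def2-TZVP//B3LYP-D3(BJ)/def2-SVP in the gas phase. How far apart do these two zeros lie at the level of the geometries? Counted from the complex of the two partners the barrier in electronic energy at B3LYP-D3(BJ)/def2-SVP in the gas phase is 10.9 kcal/mol higher than counted from the separated molecules. The depth of the complex is no sharp number here: in a double-zeta basis close partners borrow each other's basis functions, and that lowers both the complex and the transition state by a few kcal/mol against the separated molecules.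

The second matter is the method applied to fixed structures. Which value does each level assign to the count from the separated molecules? The barrier in electronic energy above the separated molecules in the gas phase, always with the saddle point and the minima on both sides as optimised at B3LYP-D3(BJ)/def2-SVP, comes to 12.8 kcal/mol at B3LYP-D3(BJ)/def2-SVP, 11.6 kcal/mol at B3LYP-D3(BJ)/6-31G(d), 17.5 kcal/mol at B3LYP-D3(BJ)/def2-TZVP, 18.3 kcal/mol at ωB97X-D/6-311+G(d,p) and 19.2 kcal/mol at ωB97M-V/def2-TZVP. The natural reference for these values is the level at which the structures were optimised. How far do the others stand from it? Set against B3LYP-D3(BJ)/def2-SVP, B3LYP-D3(BJ)/6-31G(d)//B3LYP-D3(BJ)/def2-SVP lowers the barrier, counted from the separated molecules, by 1.2 kcal/mol; both barriers are in electronic energy in the gas phase. On the other side of that reference, set against B3LYP-D3(BJ)/def2-SVP, B3LYP-D3(BJ)/def2-TZVP//B3LYP-D3(BJ)/def2-SVP raises the barrier, counted from the separated molecules, by 4.7 kcal/mol; both barriers are in electronic energy in the gas phase. With another functional, set against B3LYP-D3(BJ)/def2-SVP, ωB97X-D/6-311+G(d,p)//B3LYP-D3(BJ)/def2-SVP raises the barrier, counted from the separated molecules, by 5.5 kcal/mol; both barriers are in electronic energy in the gas phase.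

What remains is the far end of the path, the product ring. The ring closure has a reaction energy of -22.4 kcal/mol in electronic energy between the minima at the two ends of the path at ωB97M-V/def2-TZVP//B3LYP-D3(BJ)/def2-SVP in the gas phase. The path also shows a reaction energy of -16.6 kcal/mol in electronic energy between the minima at the two ends of the path at B3LYP-D3(BJ)/def2-SVP in the gas phase.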